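`F/[CH:7]=[CH:1]/[CH:2]=[CH2:6].COC(=O)[C:3](Cl)=[CH2:8]`

Six reacting atoms form one ring, and every change of bonding in this reaction lies on it. Going round, the ring runs C7, C1, C2, C6, C3, C8 and back to C7. Four of these atoms come from the diene `[CH2:6]=[CH:2]/[CH:1]=[CH:7]/F`, which carries a fluorine on C7 and ends in the methylene carbon C6. The other two, C3 and C8, are the double bond of the second reactant. For the chloro member the whole change is drawn as `F/[CH:7]=[CH:1]/[CH:2]=[CH2:6].COC(=O)[C:3](Cl)=[CH2:8]>>COC(=O)[C@@:3]1(Cl)[CH2:6][CH:2]=[CH:1][C@H:7](F)[CH2:8]1`.

Which bonds change on that ring? Two new bonds form, C6-C3 and C7-C8, and they join the two molecules. The drawn structures also require the double bonds to shift. C6-C2 drops to a single bond, C1-C7 drops to a single bond, and C3-C8 drops to a single bond. C2-C1 rises to a double bond, the one double bond left in the ring of the product. These changes are drawn alike in all four members.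

What, then, differs from member to member? Only the group on C3. The diene stays as it is, C3 always carries the ester group as well, and C8 stays a methylene end. The second reactant is `[CH2:8]=[C:3](Cl)C(=O)OC` in the chloro member, `[CH2:8]=[C:3](CO)C(=O)OC` in the hydroxymethyl member, `[CH2:8]=[C:3](F)C(=O)OC` in the fluoro member and `[CH2:8]=[C:3](Br)C(=O)OC` in the bromo member. The varied group therefore stands on a ring atom itself, at one of the two carbons of the second reactant that take up a new bond. The other new bond, C7-C8, joins the carbon that bears the fluorine to the methylene end. The ring size and the atoms that take up bonds give no way of sorting the members, as they are shared by all four. The atom bound to C3 does sort them. Three members, chloro, fluoro and bromo, have a halogen bound directly to C3. In the hydroxymethyl member a carbon stands between C3 and the oxygen.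

How high is the barrier in each member? Barriers are counted from the separated molecules; unless something else is named they are given in electronic energy, in the gas phase, at ωB97M-V/def2-TZVP//B3LYP-D3(BJ)/def2-SVP. In the calculation, the barrier in electronic energy above the separated molecules at ωB97M-V/def2-TZVP//B3LYP-D3(BJ)/def2-SVP in the gas phase for the chloro member, 17.9 kcal/mol, and that for the hydroxymethyl member, 17.9 kcal/mol, are about the same. For the remaining pair, the calculation finds that the barrier in electronic energy above the separated molecules at ωB97M-V/def2-TZVP//B3LYP-D3(BJ)/def2-SVP in the gas phase for the fluoro member, 18.7 kcal/mol, is higher than that for the bromo member, 17.6 kcal/mol. All four set side by side give a range of 1.1 kcal/mol between the lowest and the highest value of the barrier in electronic energy above the separated molecules at ωB97M-V/def2-TZVP//B3LYP-D3(BJ)/def2-SVP in the gas phase in the series.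

Which other quantity changes from member to member along with the barrier? The first candidate is the reaction energy, which compares the closed ring with the two open reactants. Closing the ring to `COC(=O)[C@@]1(Cl)CC=C[C@H](F)C1` comes with a reaction energy for the chloro member of -49.9 kcal/mol in electronic energy between the separate, relaxed molecules of the two sides at ωB97M-V/def2-TZVP//B3LYP-D3(BJ)/def2-SVP in the gas phase. For `COC(=O)[C@]1(CO)CC=C[C@@H](F)C1` the computed figure is a reaction energy for the hydroxymethyl member of -47.1 kcal/mol in electronic energy between the separate, relaxed molecules of the two sides at ωB97M-V/def2-TZVP//B3LYP-D3(BJ)/def2-SVP in the gas phase. Ring closure to `COC(=O)[C@@]1(F)CC=C[C@H](F)C1` carries a reaction energy for the fluoro member of -49.5 kcal/mol in electronic energy between the separate, relaxed molecules of the two sides at ωB97M-V/def2-TZVP//B3LYP-D3(BJ)/def2-SVP in the gas phase. The product `COC(=O)[C@@]1(Br)CC=C[C@H](F)C1` stands at a reaction energy for the bromo member of -50.7 kcal/mol in electronic energy between the separate, relaxed molecules of the two sides at ωB97M-V/def2-TZVP//B3LYP-D3(BJ)/def2-SVP in the gas phase.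

What do the distances at the saddle point say? C6-C3 closes at the carbon that bears the varied group, which makes it the distance to take up next. In the optimised structures, in rising order of the length of C6-C3 at the transition state: the fluoro member, 2.39 Å; the chloro member, 2.45 Å, and the bromo member, 2.46 Å, and the hydroxymethyl member, 2.46 Å, about the same. The other new bond closes at the methylene end. Here the calculation has C7-C8 measuring 2.12 Å at the transition state of the fluoro member and C7-C8 measuring 2.08 Å at the transition state of the chloro member. Beside these stand C7-C8 measuring 2.08 Å at the transition state of the bromo member and C7-C8 measuring 2.11 Å at the transition state of the hydroxymethyl member.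

How far has each new bond come? Charges are IAO charges and bond orders are Wiberg bond orders in the IAO basis, at B3LYP-D3(BJ)/def2-SVP. On the computed path, the transition state is early in all four members. Bond by bond, C6-C3 has covered 25% of the way to its product bond order at the transition state of the chloro member, and C7-C8 has covered 43% of the way to its product bond order. Computed bond orders also give at the transition state of the chloro member, C7-C8 is further along than C6-C3. Likewise, C7-C8 is further along than C6-C3 at the transition state of the bromo member, and C7-C8 is further along than C6-C3 at the transition state of the hydroxymethyl member. Elsewhere in the series, C6-C3 has covered 27% of the way to its product bond order at the transition state of the fluoro member, and C7-C8 has covered 40% of the way to its product bond order.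

Where does the charge sit on the two carbons of the second reactant? For the atom that carries the varied group, the computed charges stand, in rising order of the charge on C3 at the transition state: the bromo member, -0.12 e; the chloro member, -0.07 e, and the hydroxymethyl member, -0.07 e, about the same; the fluoro member, 0.23 e. Across the double bond, at the methylene end, the computed charges stand, in rising order of the charge on C8 at the transition state: the fluoro member, -0.31 e; the chloro member, -0.27 e, and the bromo member, -0.26 e, and the hydroxymethyl member, -0.26 e, about the same.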